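`O=C1C[C@@H]([C@H]2CCCC[C:3]2=[O:6])C(=O)N1c1ccccc1.[IrH+:1]<-1<-2<-3<-4<-5([N:7](CC[NH2:5]5)S(c5ccc(cc5)C)(=O)=O)<-[cH]5[cH-]1[cH]2[cH]3[cH]54>>O=C1C[C@@H]([C@H]2CCCC[C@@H:3]2[OH:6])C(=O)N1c1ccccc1.[Ir+:1]<-1<-2<-3<-45(<-[cH]6[cH]1[cH]2[cH]3[cH-]46)[NH:5]CC[N:7]5S(=O)(=O)c1ccc(C)cc1`

I start at the phenyl group. It sits on the nitrogen of a five-membered imide ring. One ring carbon of that imide carries a six-membered carbocycle. The ketone lives there: C3 joined to O6 by a double bond, beside the ring carbon that holds the imide. Then I cross to the metal. Ir1 holds H1. N5 is bonded to Ir1 and holds H5. N7 is bonded to Ir1 as well, and a sulfonyl group sits on it. The ligands of Ir1 at the start include cyclopentadienyl and a tosylated ethylenediamine. The charges drawn on the metal and on its ring cancel, and the complex is neutral. As drawn, the step is a transfer of two hydrogens, one from iridium and one from nitrogen, to a carbonyl group. As the drawing has it, C3-H1 and O6-H5 form, and Ir1-H1 and N5-H5 break. OrbMol v2 (a neural network potential) supplied both energies and geometries. The two molecules lie together as a single complex at the start and at the end.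

The forecaster was given the structures, the type of step, the method and a remark on the start, and no number. It reasoned that the hydride on Ir1 and the acidic proton on N5 could reach the ketone in the outer sphere, with no contact between ketone and metal. It pictured one concerted but uneven event, with H1 going to C3 first while H5 stayed largely on N5, in contact with O6, and followed once O6 gained negative charge. It judged the hydride only moderately powerful, the unmethylated ring being a weaker donor and the tosyl group pulling electrons from the metal, though that group also made H5 more acidic. It saw a reasonably electrophilic ketone, with the succinimide on the neighbouring ring carbon hindering approach to C3. It reasoned that a prearranged start and a well-organised six-membered cyclic transition state made for an undemanding barrier. It took the end to be slightly uphill, with a stable alcohol and an amido complex whose nitrogen donated to iridium repaying the lost iridium-hydrogen bond only in part. From that uphill end, it expected a somewhat late saddle point.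

I turn to the path itself. I follow the hydride. Ir1-H1 is 1.58 Å at the start and 1.84 Å at the saddle. The forecast of 1.73 Å for Ir1-H1 at the saddle point turned out 0.11 Å too short. C3-H1 is 1.26 Å in the transition structure and 1.10 Å at the end. For C3-H1 in the transition structure the guess stood at 1.55 Å, 0.29 Å too long. The hydride still bridges metal and carbon at the transition state, nearer to carbon, while the proton is on the move. The angle Ir1-H1-C3 measures 143° at the transition state. Next I follow the proton. At the start N5-H5 is 1.02 Å, at the saddle point 1.22 Å. The angle N5-H5-O6 measures 163° at the saddle point. No length is given for O6-H5 at the transition state, where the method is less sure. At the end O6-H5 comes to 0.97 Å. I check the carbonyl. O6-C3 is 1.21 Å at the start, 1.33 Å in the transition state and 1.43 Å at the end. I check the metal too. Ir1-N5 passes from 2.14 Å through 2.08 Å in the transition state to 1.92 Å. At the saddle point Ir1-N7 comes to 2.08 Å; it is 2.12 Å at the start and 2.05 Å at the end. OrbMol v2 imitates ωB97M-V/def2-TZVPD; a small network taught at this level on similar steps corrected the electronic energies. I take the energies last. Numbers mean gas-phase electronic energy, counted from the starting form. I read a 25.5 kcal/mol barrier off the path. The start is one located arrangement of the partners, in one conformer, which need not be the lowest. On the barrier the forecaster gave 10.0 kcal/mol, which is 15.5 kcal/mol too low. Electronic energies include no zero-point energy, and a hydrogen moves in this step. The second minimum sits 11.0 kcal/mol above the first. For end minus start the guess stood at 3.0 kcal/mol, 8.0 kcal/mol too low. The path also carries a return barrier of 14.5 kcal/mol.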